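A: Start and finish keep every bond, and one drawing serves for both: `[cH:9]1[c:6]([NH:7][C:8](=[O:4])[CH2:3][CH2:1]c2ccccc2)c(=[O:2])[nH]cc1-c1ccncc1`.

B: C8 carries O4 and a chain through C3 and C1 that ends in a phenyl ring. N7 carries H7 and C6. C6 belongs to a pyridone ring whose next carbon bears O2, and a pyridyl ring hangs further round that same ring.

A: Behind both energies and geometries stands OrbMol v2 (a neural network potential).

B: The drawing gives the connections and leaves the shape open. What turns, then?

A: The motion is a turn around the carbon-nitrogen bond in an N-aryl amide.

B: Which group on N7 faces O4 at each end of the step?

A: C6 and H7 trade places: C6 is on the side of O4 at the outset, H7 at the finish. The torsion angle O4-C8-N7-H7 is about 170° at the outset, 50° at the top and about 0° at the finish. The torsion angle O4-C8-N7-C6 passes from about 15° through -79° at the top to about -160°.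

B: How do that pair get past each other?

A: At the top both groups on N7 lean toward O4, one on each face of the carbonyl plane.

B: What happens to the turning bond itself, and to the shape at N7?

A: At the outset C8-N7 is 1.37 Å, at the top 1.46 Å, at the finish 1.38 Å. At the outset the sum of the three bond angles at N7 is 357°, at the top about 340°, at the finish 357°.

B: H7 and O2 sit on nearby atoms of the same stretch of the molecule. What becomes of that pair?

A: The contact H7···O2 runs from 2.2 Å through 3.7 Å at the top to 3.5 Å.

B: Do the neighbouring bonds stay still during all this?

A: The group joined through C8-C3 turns as well. At the top the torsion O4-C8-C3-C1 comes to 4°; it is about -75° at the outset and about 50° at the finish. N7-C6 turns as well on the way. At the outset the twist about N7-C6 (zero when flat) is about 15°, at the top about 25°, at the finish about 45°.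

B: What does the passage cost?

A: Counting starts at the first minimum, with gas-phase electronic energy. The path crosses a barrier of 19.9 kcal/mol. The barrier rests on one initial conformer.

B: And where does the molecule land?

A: The step ends 12.2 kcal/mol above its start, leaving a barrier of 7.7 kcal/mol for the way back.

B: Is this the sole road for the turn?

A: Only one of the two ways over the top was computed.

B: What stands behind these energies?

A: The potential was built to copy ωB97M-V/def2-TZVPD.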